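How much does the barrier of this hydrogen shift change when I change the level of theory?

Start with the drawing, before any energy: `C[C:9]([CH3:3])=[C:10](C)[N-:6][N+:7]#[C:5]c1ccoc1>>C[C:9](=[CH2:3])/[C:10](C)=[N:6]\[N:7]=[CH:5]\c1ccoc1`. On the left, C5 carries a furan ring and is triply bonded to N7, which bears the positive charge. N7 is joined to N6, which bears the negative charge. N6 is bonded to C10, and C10 carries a methyl group and a double bond to C9. C9 carries two methyl groups, and one of them, C3, holds the hydrogen H3. On the right, the former H3 stands on C5, and C3 is a methylene end with a double bond to C9; C9-C10 is now a single bond, and N6-C10 and C5-N7 are now double bonds. As drawn, H3-C5 forms and H3-C3 breaks. As drawn, from left to right, this step is a [1,6] shift of hydrogen from a methyl group, cis to the dipole on the far carbon of the vinyl group, to the nitrile carbon of an N-vinyl nitrile imine, giving an azine. This shift is one of two rival steps of this nitrile imine, and this calculation does not show it to beat the other, ring closure to a 4H-pyrazole.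

The saddle point and the minima on both sides were optimised at B3LYP-D3(BJ)/def2-SVP, and every other level here is a single point on those structures. How high is the barrier there? And what does going to each of the other levels do to it? The setting, unless another is named: electronic energy, B3LYP-D3(BJ)/def2-SVP, the gas phase, with a barrier measured from the reactant at its lowest located minimum.

Take the shifts one at a time, and begin with a level that has no dispersion term in its name. With B3LYP-D3(BJ)/def2-SVP as the reference, B3LYP/6-31G(d)//B3LYP-D3(BJ)/def2-SVP gives a barrier, counted from the reactant at its lowest located minimum, that is 1.3 kcal/mol higher, in electronic energy in the gas phase.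

Now comes a pair of levels with one functional and two basis sets. With B3LYP-D3(BJ)/def2-SVP as the reference, M06-2X/6-31G(d)//B3LYP-D3(BJ)/def2-SVP gives a barrier, counted from the reactant at its lowest located minimum, that is 1.6 kcal/mol higher, in electronic energy in the gas phase. For the second of the pair, with B3LYP-D3(BJ)/def2-SVP as the reference, M06-2X/6-311+G(d,p)//B3LYP-D3(BJ)/def2-SVP gives a barrier, counted from the reactant at its lowest located minimum, that is 2.0 kcal/mol higher, in electronic energy in the gas phase.

Two further levels share one basis set. With B3LYP-D3(BJ)/def2-SVP as the reference, PBE0-D3(BJ)/def2-TZVP//B3LYP-D3(BJ)/def2-SVP moves the barrier, counted from the reactant at its lowest located minimum, by no more than 0.7 kcal/mol, in electronic energy in the gas phase: the two values count as about the same. For the last of them, with B3LYP-D3(BJ)/def2-SVP as the reference, ωB97X-D/def2-TZVP//B3LYP-D3(BJ)/def2-SVP gives a barrier, counted from the reactant at its lowest located minimum, that is 1.1 kcal/mol higher, in electronic energy in the gas phase.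

What, then, are the barriers themselves, in the same order? The calculation starts from a barrier of 23.7 kcal/mol in electronic energy above the reactant at its lowest located minimum at B3LYP-D3(BJ)/def2-SVP in the gas phase. Then comes a barrier of 25.0 kcal/mol in electronic energy above the reactant at its lowest located minimum at B3LYP/6-31G(d)//B3LYP-D3(BJ)/def2-SVP in the gas phase. The pair with one functional brings a barrier of 25.3 kcal/mol in electronic energy above the reactant at its lowest located minimum at M06-2X/6-31G(d)//B3LYP-D3(BJ)/def2-SVP in the gas phase. Its second member brings a barrier of 25.7 kcal/mol in electronic energy above the reactant at its lowest located minimum at M06-2X/6-311+G(d,p)//B3LYP-D3(BJ)/def2-SVP in the gas phase. Next stands a barrier of 23.0 kcal/mol in electronic energy above the reactant at its lowest located minimum at PBE0-D3(BJ)/def2-TZVP//B3LYP-D3(BJ)/def2-SVP in the gas phase. The last entry is a barrier of 24.8 kcal/mol in electronic energy above the reactant at its lowest located minimum at ωB97X-D/def2-TZVP//B3LYP-D3(BJ)/def2-SVP in the gas phase.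

Now the other end of the path: where does the product lie, counted from the reactant? The optimised structures give a reaction energy that comes to -20.1 kcal/mol in electronic energy between the reactant and the product, each at its lowest located minimum at B3LYP-D3(BJ)/def2-SVP in the gas phase. Then comes a reaction energy that comes to -21.3 kcal/mol in electronic energy between the reactant and the product, each at its lowest located minimum at B3LYP/6-31G(d)//B3LYP-D3(BJ)/def2-SVP in the gas phase. The pair with one functional brings a reaction energy that comes to -24.7 kcal/mol in electronic energy between the reactant and the product, each at its lowest located minimum at M06-2X/6-31G(d)//B3LYP-D3(BJ)/def2-SVP in the gas phase. Its second member brings a reaction energy that comes to -26.0 kcal/mol in electronic energy between the reactant and the product, each at its lowest located minimum at M06-2X/6-311+G(d,p)//B3LYP-D3(BJ)/def2-SVP in the gas phase. Next stands a reaction energy that comes to -20.8 kcal/mol in electronic energy between the reactant and the product, each at its lowest located minimum at PBE0-D3(BJ)/def2-TZVP//B3LYP-D3(BJ)/def2-SVP in the gas phase. The last entry is a reaction energy that comes to -24.6 kcal/mol in electronic energy between the reactant and the product, each at its lowest located minimum at ωB97X-D/def2-TZVP//B3LYP-D3(BJ)/def2-SVP in the gas phase.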